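How high is the barrier of the step below, and what exactly does that number count?

In the reactant `FC(F)(F)[n:5]1[n:2][cH:4][n:3][n:6]1` the trifluoromethyl group sits on N5, and C4 carries a single hydrogen. N5 is bonded to N2 and N6 in a five-membered ring of four nitrogens and one carbon. The step as drawn is `FC(F)(F)[n:5]1[n:2][cH:4][n:3][n:6]1>>FC(F)(F)[N-:5][N+:2]#[CH:4].[N:3]#[N:6]`. The step drawn here, read from left to right, is a loss of dinitrogen from a 2-substituted tetrazole to a nitrile imine. C4-N3 and N5-N6 break, and N3 and N6 leave as dinitrogen.

The forecaster reasoned that disturbing this intact ring would carry a real cost. It expected the lone hydrogen on C4 to raise the barrier, since the nitrile imine would lack the conjugation of an aryl group. The forecaster argued that the trifluoromethyl group should pull the barrier down, since N5 would end up formally negative and the group would stabilise that charge. It also thought that the same group would weaken the N5-N6 bond. The forecaster judged dinitrogen an extremely stable product. The forecaster judged the nitrile imine a high-energy dipole with charge separation and a weak nitrogen-nitrogen single bond. It expected the fragmentation to be uphill in electronic energy, and it expected the trifluoromethyl group to keep that cost from being larger.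

For all the numbers that come next, energies are given in electronic energy at ωB97M-V/def2-TZVP//B3LYP-D3(BJ)/def2-SVP in the gas phase and a barrier is counted from the reactant at its lowest located minimum, unless something else is named. The reactant faces a barrier of 38.4 kcal/mol in electronic energy above the reactant at its lowest located minimum at ωB97M-V/def2-TZVP//B3LYP-D3(BJ)/def2-SVP in the gas phase. As to the height of that climb, the blind forecast of 37.0 kcal/mol for the barrier in electronic energy above the reactant at its lowest located minimum at ωB97M-V/def2-TZVP//B3LYP-D3(BJ)/def2-SVP in the gas phase came out 1.4 kcal/mol too low, which counts as a hit.

Zero-point energy enters next, giving a barrier of 34.5 kcal/mol in electronic energy with zero-point energy above the reactant at its lowest located minimum at ωB97M-V/def2-TZVP//B3LYP-D3(BJ)/def2-SVP in the gas phase. The enthalpic count comes to a barrier of 35.3 kcal/mol in enthalpy above the reactant at its lowest located minimum at ωB97M-V/def2-TZVP//B3LYP-D3(BJ)/def2-SVP in the gas phase. The free energy of activation is the free energy of the saddle point minus that of the starting reactant, with the thermal and entropic terms included. The free-energy count opens with a barrier of 33.8 kcal/mol in free energy (harmonic, 1 atm) above the reactant at its lowest located minimum at ωB97M-V/def2-TZVP//B3LYP-D3(BJ)/def2-SVP in the gas phase. Treating the low modes separately gives a barrier of 33.9 kcal/mol in free energy (low modes after Grimme, 1 atm) above the reactant at its lowest located minimum at ωB97M-V/def2-TZVP//B3LYP-D3(BJ)/def2-SVP in the gas phase. The standard state comes in last, with a barrier of 33.8 kcal/mol in free energy (harmonic, 1 M) above the reactant at its lowest located minimum at ωB97M-V/def2-TZVP//B3LYP-D3(BJ)/def2-SVP in the gas phase and a barrier of 33.9 kcal/mol in free energy (low modes after Grimme, 1 M) above the reactant at its lowest located minimum at ωB97M-V/def2-TZVP//B3LYP-D3(BJ)/def2-SVP in the gas phase.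

The starting point of the count is a choice of its own. The minimum at the reactant end of the path serves as a further zero, and the calculation has a barrier of 38.4 kcal/mol in electronic energy above the minimum at the reactant end of the path at ωB97M-V/def2-TZVP//B3LYP-D3(BJ)/def2-SVP in the gas phase.

The step ends with a 9.9 kcal/mol reaction energy in electronic energy between the minima at the two ends of the path at ωB97M-V/def2-TZVP//B3LYP-D3(BJ)/def2-SVP in the gas phase. It also has a 10.3 kcal/mol reaction energy in electronic energy between the minima at the two ends of the path at B3LYP-D3(BJ)/def2-SVP in the gas phase. It further has an 11.3 kcal/mol reaction energy in electronic energy between the separate, relaxed molecules of the two sides at ωB97M-V/def2-TZVP//B3LYP-D3(BJ)/def2-SVP in the gas phase. The blind forecast of 12.0 kcal/mol for the reaction energy in electronic energy between the separate, relaxed molecules of the two sides at ωB97M-V/def2-TZVP//B3LYP-D3(BJ)/def2-SVP in the gas phase came out 0.7 kcal/mol too high, which counts as a hit.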